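Note to self, starting from what sits at the reacting atoms as drawn: `[N-:6]=[N+:2]=[O:4].C[C:7]#[C:3]c1cccnc1>>C[c:7]1[n:6][n:2][o:4][c:3]1-c1cccnc1`. As drawn, from left to right, this step is a 1,3-dipolar cycloaddition of nitrous oxide to an alkyne. On the alkyne `C[C:7]#[C:3]c1cccnc1`, C7 carries a methyl group and C3 carries a pyridine ring, attached at a ring carbon with one carbon between it and the ring nitrogen. The other molecule, `[N-:6]=[N+:2]=[O:4]`, is a chain of three atoms: O4 at one end, N2 in the middle with a formal plus charge, and N6 at the other end with a formal minus charge. The product `C[c:7]1[n:6][n:2][o:4][c:3]1-c1cccnc1` is a single molecule built on a five-membered ring of one oxygen, two nitrogens and two carbons, and its drawing has no formal charges. Two bonds are new on the product side: O4-C3 forms, tying the oxygen to the carbon with the pyridine ring, and N6-C7 forms, tying the end nitrogen to the carbon with the methyl group. The drawing has no bond that breaks outright, and no atom pair bonded on the left comes apart on the right. O4-N2, drawn double in the reactant, drops to a single bond in the ring, and C3-C7, drawn triple, drops to a double bond.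

A single level serves throughout, B3LYP-D3(BJ)/def2-SVP in the gas phase, for geometries and harmonic frequencies too; in this class two molecules become one; for both reaction energies the reactant side's energy is taken off the product side's: a difference between the separate, relaxed molecules of the two sides. The correction of this step is +3.5 kcal/mol: its reaction energy is -43.1 kcal/mol in electronic energy and -39.6 kcal/mol with zero-point energy. The correction is a change in zero-point energy, the energy that every vibration keeps even at absolute zero: two molecules end as one, so free motion has turned into further vibrations, and the product side holds more zero-point energy. Whatever the class, over 22,029 computed steps in which two molecules become one, the largest with 28 non-hydrogen atoms, the middle one of the corrections is +4.5 kcal/mol; four in five stay between +3.4 kcal/mol and +5.6 kcal/mol; so a step of no known class is estimated by its electronic reaction energy plus 4.5 kcal/mol, with 1.1 kcal/mol as the margin. That count is mostly of cycloadditions, though, and a whole class of any kind can lie outside its margin. Narrowed to this class (56 counted steps) the median correction is +3.5 kcal/mol and four in five fall between +3.2 kcal/mol and +3.9 kcal/mol; the step told here stands inside that range. Knowing the class sharpens the estimate: add 3.5 kcal/mol to the electronic reaction energy of a further step to reach the one with zero-point energy, margin 0.4 kcal/mol, that range's farthest reach from its median; both margins are on the correction between the two kinds of energy, neither on the level's own error. For this step the count of molecules alone leads to -38.6 kcal/mol, the calculation to -39.6 kcal/mol: a gap of 1.0 kcal/mol, inside the count's margin of 1.1 kcal/mol. With the class's median, -43.1 kcal/mol plus 3.5 kcal/mol, the estimate for this step, -39.6 kcal/mol, meets the computed value to the tenth; here the class's rule comes nearer.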